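Which bonds are new on the product side of this step, and what sits at the atoms that carry them?

Start from the drawing and the groups in it: `[CH:1]#[N+:7][CH2-:5].COC(=O)[C:6]1=[CH:3]C(=O)C=CC1=O>>COC(=O)[C@@:6]12C(=O)C=CC(=O)[C@@H:3]1[CH2:5][N:7]=[CH:1]2`

As drawn, from left to right, this step is a 1,3-dipolar cycloaddition of a nitrile ylide to an alkene.

The nitrile ylide is the small molecule on the left. C1 carries one hydrogen and a triple bond to N7, which bears the formal positive charge, and C5 is a methylene end with the formal negative charge. The alkene partner is built on a six-membered carbon ring with two ketone groups opposite each other and two ring double bonds. One of these double bonds joins C6 and C3, and this is the one that reacts. C6 carries the methyl ester group and has a ketone carbon as its ring neighbour. C3 carries one hydrogen and has the other ketone carbon as its ring neighbour.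

The product side holds one molecule. Two new bonds stand there: C1-C6 forms and C5-C3 forms. C6-C3 drops to a single bond. The carbon-nitrogen triple bond of the ylide appears as a carbon-nitrogen double bond, and both formal charges are gone. No pair of atoms loses its bond.

The product has a new five-membered ring with one nitrogen atom, fused to the six-membered carbon ring. Its members are C6, C3, C5, N7 and C1. C6 has four carbon neighbours: the ester carbon, a ketone carbon, C3 and C1. C3 has a ketone carbon, C6, C5 and its hydrogen. Both are drawn as stereocentres.

Each reaction energy is taken between the separate, relaxed molecules of the two sides; the energies are electronic, in the gas phase; the geometries come from B3LYP-D3(BJ)/def2-SVP and stay the same at both levels.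

The reaction energy of this step is -67.3 kcal/mol at B3LYP-D3(BJ)/def2-SVP, -62.1 kcal/mol at B3LYP-D3(BJ)/def2-TZVP: the reaction energy shifts by +5.2 kcal/mol.

Within the class, over 262 counted steps, the median shift is +4.9 kcal/mol and eight of ten fall between +4.1 kcal/mol and +5.8 kcal/mol; among those counted, this step lies inside that span.

For a further step of this class, its reaction energy at B3LYP-D3(BJ)/def2-SVP plus 4.9 kcal/mol stands for the one at B3LYP-D3(BJ)/def2-TZVP, usually to within 0.9 kcal/mol, as far as that span reaches from the median; such a margin covers the move from one level to the other and says nothing of the error left at the second.

This step by the rule: -67.3 kcal/mol plus 4.9 kcal/mol comes to -62.4 kcal/mol; the value computed at B3LYP-D3(BJ)/def2-TZVP is -62.1 kcal/mol, a gap of 0.3 kcal/mol, inside the margin.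

How often such an estimate holds was counted on some computed cases of the class; for further cases it may hold less often.

With the geometries unchanged, a better level, ωB97M-V/def2-TZVP, gives this step a reaction energy of -74.5 kcal/mol.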